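Start with what is drawn. In the azide `C=C[N:6]=[N+:2]=[N-:1]` the chain runs N6, N2, N1: N6 carries a vinyl group, N2 bears the formal positive charge and N1, at the open end of the chain, the formal negative charge. In the alkene `CO/[CH:9]=[CH:7]/C` the double bond joins C9 and C7; C9 carries a methoxy group and a hydrogen, C7 a methyl group and a hydrogen, and the methoxy and methyl groups stand trans across that double bond. The reaction as drawn is `C=C[N:6]=[N+:2]=[N-:1].CO/[CH:9]=[CH:7]/C>>C=C[N:6]1[N:2]=[N:1][C@@H:9](OC)[C@@H:7]1C`. The step drawn here, read from left to right, is a 1,3-dipolar cycloaddition of an azide to an alkene.

The drawing says which atoms meet. Two bonds form, N6-C7 and N1-C9, so the carbon with the methyl group ends up on the nitrogen with the vinyl group, and the carbon with the methoxy group on the terminal nitrogen. In the product `C=C[N:6]1[N:2]=[N:1][C@@H:9](OC)[C@@H:7]1C` the atoms N6, N2, N1, C9 and C7 make up a five-membered ring, the formal charges are gone, and the vinyl group still sits on N6. C7-C9 drops to a single bond, and N6-N2 drops to a single bond as well.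

Now to the path itself. Here the level is B3LYP-D3(BJ)/def2-SVP in the gas phase, energies are told in electronic energy and a barrier is measured from the complex of the two partners, save where something else is named. Bond orders are Wiberg bond orders in the IAO basis. The pairs to look at are N6 with C7 and N1 with C9: once 4% of the stretch of the path in which the bonds change lies behind, the electronic energy at B3LYP-D3(BJ)/def2-SVP in the gas phase has come to 11.4 kcal/mol above the complex of the two partners; N6-C7 measures 2.51 Å (bond order 0.06), N1-C9 measures 2.62 Å (0.06).

Where does the transition state lie on this stretch? The transition state is reached at 42% of the stretch of the path in which the bonds change.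

How high does it stand? The calculation gives a barrier that comes to 19.7 kcal/mol above the complex of the two partners, in electronic energy at B3LYP-D3(BJ)/def2-SVP in the gas phase. Right beside it comes a barrier that comes to 25.7 kcal/mol above the complex of the two partners, in electronic energy at ωB97M-V/def2-TZVP//B3LYP-D3(BJ)/def2-SVP in the gas phase.

How far have N6-C7 and N1-C9 come at this saddle point? The two forming bonds have made 34% of their change in bond order at the transition state, on average: by that measure (under 40% early, over 60% late) it is early; where it lies on the way, in per cent of the stretch, is another measure.

And which of the two has come further there? At the transition state, N1-C9 and N6-C7 are about equally far along.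

Do N1-C9 and N6-C7 change together, or one after the other? Along the path N1-C9 and N6-C7 change together. For each bond taken alone, N6-C7 reaches half of its change at 55% of the stretch of the path in which the bonds change, and N1-C9 reaches half of its change at 54% of that stretch. The path runs in one stage.

Then come N6-C7 and N1-C9 once again: once 96% of the stretch of the path in which the bonds change lies behind, the electronic energy at B3LYP-D3(BJ)/def2-SVP in the gas phase has come to 14.0 kcal/mol below the complex of the two partners; N6-C7 measures 1.60 Å (bond order 0.88), N1-C9 measures 1.60 Å (0.89).

At 96% of that stretch the path is not yet at its end: the energy there lies 9.8 kcal/mol above the minimum at the product end of the path. The calculation finds a reaction energy that comes to -23.8 kcal/mol between the minima at the two ends of the path, in electronic energy at B3LYP-D3(BJ)/def2-SVP in the gas phase.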